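`Fc1ccc(C[S@H+:1][SiH2-:9])cc1`

One group separates these two reactions: a 4-fluorophenyl ring in one member and a 2-methoxyphenyl ring in the other, each bonded to the methylene carbon on S1. The two reactants are `Fc1ccc(C[SH+:1][SiH2-:9])cc1` and `COc1ccccc1C[SH+:1][SiH2-:9]`. As drawn, S1 carries a formal positive charge and Si9 a formal negative charge, and these two atoms are bonded to each other. S1 also bears H1. The reaction moves H1 from sulfur to silicon, as in `Fc1ccc(C[S@H+:1][SiH2-:9])cc1>>Fc1ccc(C[S:1][SiH3:9])cc1` and in `COc1ccccc1C[S@@H+:1][SiH2-:9]>>COc1ccccc1C[S:1][SiH3:9]`. In each member, Si9-H1 forms and S1-H1 breaks in the same step. The reacting atoms are S1, Si9 and H1. The ring gains and loses no bond, and the methylene carbon stands between it and S1: the change lies beyond that carbon, away from the reacting atoms.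

What does a change at that distance do to the barrier? Does it reach the bonds that change at the transition state? Where does each member end?

Energies are given in electronic energy at ωB97M-V/def2-TZVP//B3LYP-D3(BJ)/def2-SVP in the gas phase and a barrier is counted from the reactant at its lowest located minimum, unless something else is named. Going from the 4-fluorophenyl member to the 2-methoxyphenyl member raises the barrier in electronic energy above the reactant at its lowest located minimum at ωB97M-V/def2-TZVP//B3LYP-D3(BJ)/def2-SVP in the gas phase by 2.1 kcal/mol, from 19.2 kcal/mol to 21.3 kcal/mol.

Attention now turns to the transition state of each member. Charges are IAO charges and bond orders are Wiberg bond orders in the IAO basis, at B3LYP-D3(BJ)/def2-SVP. The ring hangs on the sulfur side of the molecule. The bond to ask about there is S1-H1, then Si9-H1, the new bond on silicon. How long is each, and what charge do S1, Si9 and H1 carry? The two members are about the same in the Si9-H1 distance, the S1-H1 distance, the charge on Si9, the charge on S1 and the charge on H1, all at the transition state. How far has each bond come within its own member? Si9-H1 and S1-H1 are about equally far along at the transition state of the 4-fluorophenyl member, and at the transition state of the 2-methoxyphenyl member, Si9-H1 and S1-H1 are about equally far along. Where on the path does the saddle point stand? In the calculation, the transition state is central in both members.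

The step ends with the former H1 on Si9 and with both formal charges gone, in `Fc1ccc(CS[SiH3])cc1` and `COc1ccccc1CS[SiH3]`. Where do these ends lie in energy? The reaction energy in electronic energy between the reactant and the product, each at its lowest located minimum at ωB97M-V/def2-TZVP//B3LYP-D3(BJ)/def2-SVP in the gas phase for the 2-methoxyphenyl member, -43.8 kcal/mol, is higher than that for the 4-fluorophenyl member, -45.6 kcal/mol. The method used for the geometries gives a second pair of barriers: the barrier in electronic energy above the reactant at its lowest located minimum at B3LYP-D3(BJ)/def2-SVP in the gas phase for the 4-fluorophenyl member, 15.9 kcal/mol, is lower than that for the 2-methoxyphenyl member, 17.0 kcal/mol.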